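`[C:7](=[O:3])([NH:4][c:1]1c(cc(C)cc1C)C)[c:6]1[cH:5]cc2c(oc(n2)NC(OC(C)(C)C)=O)c1`

A trimethylphenyl ring and a benzoxazole ring system are joined through an amide link: C1 of the first is bonded to N4, N4 to C7, and C7 to C6 of the second. The structure is `[C:7](=[O:3])([NH:4][c:1]1c(cc(C)cc1C)C)[c:6]1[cH:5]cc2c(oc(n2)NC(OC(C)(C)C)=O)c1`. The step is a rotation around the carbon-nitrogen bond in an N-aryl amide. The moving part is C7-N4, with H4 on N4, O3 on C7 and a tert-butyl carbamate on the oxazole part of the benzoxazole. Both energies and geometries were produced by OrbMol v2 (a neural network potential).

The forecaster had the kind of step, the drawing and a short note on the start, and no number. The forecaster reasoned that the lone pair on N4 fed into the carbonyl, giving C7-N4 partial double character, and that turning the bond broke this overlap, which placed the saddle point near a perpendicular arrangement with N4 pyramidalized. The start was read as the usual secondary amide with the aryl group at C1 syn to O3, and the end was judged higher in energy, as it brought the trimethylphenyl ring next to the benzoxazole. The methyl groups flanking C1 held that ring almost perpendicular to the amide plane, the forecaster argued, leaving it little share of the lone pair and lifting the barrier above that of a flat anilide. Two things pulled the other way: the aryl group on C7 eased the carbonyl's demand on nitrogen, and the crowded substituent on N4 gained room in the turned geometry. The carbamate was set aside as a spectator, and the withdrawing fused ring and the hydrogen at C5 were counted as minor. The forecaster then settled on a barrier for the gas phase and an axis stretched almost to a single bond at the transition state.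

The calculation gives the following. Counting starts at the starting form, with gas-phase electronic energy. The turn requires a climb of 14.6 kcal/mol to the saddle point. The path was followed from a single initial conformer. The end minus the start is 0.5 kcal/mol, too little to call one the lower. The guess for the barrier, 17.5 kcal/mol, lay 2.9 kcal/mol too high.

Now follow the geometry along the path. In the first minimum C1 stands on the side of O3, and in the second minimum H4 does. The torsion O3-C7-N4-H4 goes from about 160° through 52° at the saddle to about 5°. The torsion O3-C7-N4-C1 passes from about 5° through -72° at the saddle to about -165°. At the saddle point both groups on N4 lean toward O3, one on each face of the carbonyl plane.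

What happens at the axis itself? C7-N4 is 1.37 Å in the first minimum, 1.44 Å at the saddle and 1.37 Å in the second minimum. The guess of 1.44 Å for the axis at the transition state met the computed value. The angle sum at N4 moves from 357° through about 335° at the saddle point to 359°. Just one of the two paths over the top was calculated.

The motion reaches beyond the axis. The group joined through C1-N4 turns as well. The group joined through C7-C6 turns as well. At the transition state the departure from flat about C7-C6 comes to about 5°; it is about 25° in the first minimum and about 30° in the second minimum. C7-C6 reads 1.49 Å at the saddle point, against 1.50 Å in the first minimum and 1.50 Å in the second minimum. OrbMol v2 was trained to match ωB97M-V in def2-TZVPD.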